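In `N#C[c:6]1[cH:2][cH:5]o[cH:7]1.C/[CH:4]=[CH:3]/[N+](=O)[O-]>>C[C@@H:4]1[C@@H:5]2O[C@@H:7]([C:6](C#N)=[CH:2]2)[C@H:3]1[N+](=O)[O-]` two bonds have to be made, C5-C4 and C7-C3, while four others, C2-C6, C5-C2, C6-C7 and C4-C3, stay in place and change their order. The step drawn here, read from left to right, is a Diels-Alder reaction.

The diene is `N#C[c:6]1[cH:2][cH:5]o[cH:7]1`, a furan with a cyano group. Its five-membered ring holds one oxygen atom, joined to C5 and to C7, and four carbons in the sequence C5, C2, C6, C7. C5, C2 and C7 each bear a hydrogen; C6 bears the cyano group. The two carbons that take up new bonds, C5 and C7, are thus the ones flanking the oxygen, and the substituted carbon C6 lies inside the diene as a neighbour of C7. The dienophile is `C/[CH:4]=[CH:3]/[N+](=O)[O-]`, a nitroalkene drawn trans about its C4-C3 double bond. C4 bears the methyl group and a hydrogen; C3 bears the nitro group and a hydrogen. The pairing as drawn joins the methyl-bearing C4 to C5 and the nitro-bearing C3 to C7.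

No bond breaks outright. C5-C2, C6-C7 and C4-C3 each drop to a single bond, and C2-C6 rises to a double bond. At the saddle point the reacting atoms form a ring of six atoms, in an endo arrangement.

The product, `C[C@H:4]1[C@H:3]([N+](=O)[O-])[C@H:7]2O[C@@H:5]1[CH:2]=[C:6]2C#N`, has a new six-membered carbocycle, bridged across C5 and C7 by the oxygen atom, which stays bonded to both. Its one carbon-carbon double bond lies between C2 and C6, and C3, C4, C5 and C7 are now stereocentres.

Barriers from the separated molecules, in electronic energy, in the gas phase, on geometries optimised at B3LYP-D3(BJ)/def2-SVP. 27.0 kcal/mol at B3LYP/def2-SVP, 17.2 kcal/mol at B3LYP-D3(BJ)/def2-SVP: this step's barrier moves by -9.8 kcal/mol between the two. Of its class 3,831 steps are computed alike: for them that move has a median of -10.5 kcal/mol, and eight of ten lie between -12.3 kcal/mol and -9.0 kcal/mol: this step lies inside that span. A next step of this class computed alike: its barrier at B3LYP/def2-SVP plus the class's median, give or take 1.8 kcal/mol, is what to expect at B3LYP-D3(BJ)/def2-SVP: it held in eight of ten or more of these steps. For this step too the sum came within the allowance: 16.5 kcal/mol, 0.7 kcal/mol from its barrier at B3LYP-D3(BJ)/def2-SVP.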